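`C/[N:7]=[N+:2](\C)[N-:6]C(=O)C(F)(F)F.C[Se][CH:4]=[CH2:9]`

Okay, the ring first. Five atoms carry the change: N7, N2, N6, C4 and C9. Three of them come from the nitrogen chain `C/[N:7]=[N+:2](\C)[N-:6]C(=O)C(F)(F)F`, and two come from an alkene. I connect the ends. N7-C9 forms and N6-C4 forms, two new bonds in the same step. N7-N2 drops to a single bond, and C9-C4 drops to a single bond. The reacting atoms form a ring of five atoms, and the transition state is endo in both members.

Now the one change. The nitrogen chain stays as it is, with a methyl group on N7, a methyl group on N2 and the trifluoroacetyl group on N6. The alkene varies. In `[CH2:9]=[CH:4][Se]C` a methylseleno group stands on C4, and in `[CH2:9]=[CH:4]C1CC1` a cyclopropyl group stands there. C4 gains a bond in this step, so the change sits directly on a reacting atom. C9 is its neighbour, one bond from the group.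

I have three questions. What happens to the barrier? What happens at C4? Does the other end of the ring, N7 and C9, differ at all?

The barrier comes next. What follows is electronic energy at ωB97M-V/def2-TZVP on geometries from B3LYP-D3(BJ)/def2-SVP in the gas phase wherever nothing else is named, with each barrier counted from the separated molecules. From the cyclopropyl member to the methylseleno member the barrier in electronic energy above the separated molecules at ωB97M-V/def2-TZVP//B3LYP-D3(BJ)/def2-SVP in the gas phase goes down by 1.5 kcal/mol, from 11.1 kcal/mol to 9.6 kcal/mol.

I turn to the two transition states. The bond orders are of Wiberg's kind, in the IAO basis and the charges are IAO charges, at B3LYP-D3(BJ)/def2-SVP. The transition state is early in both members.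

The group stands on C4. I start with N6-C4, the new bond at that atom. What charge sits on C4 at this point? The charge on C4 at the transition state of the cyclopropyl member, -0.09 e, is more positive than that at the transition state of the methylseleno member, -0.25 e.

Next comes N7-C9, along with the progress of both new bonds. The two members are about the same in the mean share of their change in bond order that the two forming bonds have made, the charge on N7, the charge on N6 and the charge on C9, all at the transition state.

How evenly do the bonds change? I set a synchronicity of 0.82 at the transition state of the methylseleno member beside a synchronicity of 0.87 at the transition state of the cyclopropyl member.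

Where does the step end? Both products, `C[Se][C@@H]1CN(C)N(C)N1C(=O)C(F)(F)F` and `CN1C[C@@H](C2CC2)N(C(=O)C(F)(F)F)N1C`, hold a saturated ring of five atoms, with the group on the carbon next to the acylated nitrogen. The reaction energy in electronic energy between the separate, relaxed molecules of the two sides at ωB97M-V/def2-TZVP//B3LYP-D3(BJ)/def2-SVP in the gas phase for the methylseleno member, -49.4 kcal/mol, is lower than that for the cyclopropyl member, -46.4 kcal/mol.

One look remains, at the barriers from the geometry calculation itself. The barrier in electronic energy above the separated molecules at B3LYP-D3(BJ)/def2-SVP in the gas phase for the cyclopropyl member, 4.0 kcal/mol, is higher than that for the methylseleno member, 2.2 kcal/mol.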